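`O=[N+:2]([O-])[C@H:3](c1ccncc1)[C:5](=[O:4])[O-:6]`

Besides a hydrogen, three groups sit on C3 in the drawn anion: the nitro group through N2, a pyridine ring joined at the position opposite its ring nitrogen, and the carboxylate carbon C5 with its oxygens O4 and O6. The step as drawn is `O=[N+:2]([O-])[C@H:3](c1ccncc1)[C:5](=[O:4])[O-:6]>>[O:4]=[C:5]=[O:6].[O-][N+:2]([O-])=[CH:3]c1ccncc1`. The step drawn here, read from left to right, is a loss of carbon dioxide from a nitroacetate anion. One bond breaks, C5-C3. Carbon C5 leaves with O4 and O6 as carbon dioxide, and O6-C5 rises to a double bond. On the fragment that stays, C3-N2 rises to a double bond, the double bond from N2 to oxygen drops to a single bond, and C3 keeps its ring and its hydrogen. The drawn charges change with this: O6 no longer bears a negative charge, and the remaining fragment has two negatively charged oxygens on a positive nitrogen.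

The forecaster reasoned that the electron pair of C5-C3 would stay on C3. It reasoned that the nitro group would take up that pair directly, and that the pyridine ring would spread it further onto the ring nitrogen. The forecaster expected a well stabilized conjugated anion to be left behind. The forecaster expected the dispersed charge of that anion to be solvated somewhat less strongly than the localized carboxylate, and that should raise the barrier a little. The forecaster argued that an intrinsically weak bond between the carboxylate and the nitro-bearing carbon would still hold the activation down. The forecaster judged that the stability of the two products should put them energetically below the reactant.

For everything that follows, the level is ωB97M-V/def2-TZVP//B3LYP-D3(BJ)/ma-def2-SVP (with p functions on hydrogen) in a conductor-like polarizable continuum model of water, the energies are given in electronic energy and a barrier is counted from the reactant at its lowest located minimum, unless something else is named; the geometries were optimised in that medium too. The calculation places the saddle point at a barrier that comes to 13.3 kcal/mol in electronic energy above the reactant at its lowest located minimum at ωB97M-V/def2-TZVP//B3LYP-D3(BJ)/ma-def2-SVP (with p functions on hydrogen) in a conductor-like polarizable continuum model of water. For the activation, the blind forecast of 17.0 kcal/mol for the barrier in electronic energy above the reactant at its lowest located minimum at ωB97M-V/def2-TZVP//B3LYP-D3(BJ)/ma-def2-SVP (with p functions on hydrogen) in a conductor-like polarizable continuum model of water came out 3.7 kcal/mol too high.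

This one saddle point can be quoted in several further ways, all of them correct for the same structures. Vibrational terms enter next, and the first of them brings a barrier that comes to 11.8 kcal/mol in electronic energy with zero-point energy above the reactant at its lowest located minimum at ωB97M-V/def2-TZVP//B3LYP-D3(BJ)/ma-def2-SVP (with p functions on hydrogen) in a conductor-like polarizable continuum model of water. The next entry on the ladder is a barrier that comes to 11.8 kcal/mol in enthalpy above the reactant at its lowest located minimum at ωB97M-V/def2-TZVP//B3LYP-D3(BJ)/ma-def2-SVP (with p functions on hydrogen) in a conductor-like polarizable continuum model of water. The free energy of activation is the difference in Gibbs free energy between the saddle point and the reactant minimum, the quantity that enters transition-state theory. The calculation arrives at a barrier that comes to 11.6 kcal/mol in free energy (harmonic, 1 atm) above the reactant at its lowest located minimum at ωB97M-V/def2-TZVP//B3LYP-D3(BJ)/ma-def2-SVP (with p functions on hydrogen) in a conductor-like polarizable continuum model of water. A change of standard state gives a barrier that comes to 11.6 kcal/mol in free energy (harmonic, 1 M) above the reactant at its lowest located minimum at ωB97M-V/def2-TZVP//B3LYP-D3(BJ)/ma-def2-SVP (with p functions on hydrogen) in a conductor-like polarizable continuum model of water. Treating the low modes apart gives a barrier that comes to 11.6 kcal/mol in free energy (low modes after Grimme, 1 atm) above the reactant at its lowest located minimum at ωB97M-V/def2-TZVP//B3LYP-D3(BJ)/ma-def2-SVP (with p functions on hydrogen) in a conductor-like polarizable continuum model of water. Both changes applied at once give a barrier that comes to 11.6 kcal/mol in free energy (low modes after Grimme, 1 M) above the reactant at its lowest located minimum at ωB97M-V/def2-TZVP//B3LYP-D3(BJ)/ma-def2-SVP (with p functions on hydrogen) in a conductor-like polarizable continuum model of water.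

The next comparison keeps the structures and changes the method. On the geometries optimised at B3LYP-D3(BJ)/ma-def2-SVP (with p functions on hydrogen), the saddle point's and those of the minima on both sides, the barrier in electronic energy above the reactant at its lowest located minimum in a conductor-like polarizable continuum model of water comes to 9.2 kcal/mol at B3LYP-D3(BJ)/ma-def2-SVP (with p functions on hydrogen), 7.2 kcal/mol at B3LYP-D3(BJ)/def2-TZVP, 11.4 kcal/mol at M06-2X/def2-TZVP, 12.0 kcal/mol at ωB97X-D/def2-TZVP and 13.3 kcal/mol at ωB97M-V/def2-TZVP.

Three media stand beside the gas phase. The barrier, counted from the reactant at its lowest located minimum, rises by 8.2 kcal/mol on the way from the gas phase into a conductor-like polarizable continuum model of dichloromethane, at B3LYP-D3(BJ)/ma-def2-SVP (with p functions on hydrogen), both on the geometries optimised in a conductor-like polarizable continuum model of water, in electronic energy. For the second of them, the barrier, counted from the reactant at its lowest located minimum, rises by 9.1 kcal/mol on the way from the gas phase into a conductor-like polarizable continuum model of acetonitrile, at B3LYP-D3(BJ)/ma-def2-SVP (with p functions on hydrogen), both on the geometries optimised in a conductor-like polarizable continuum model of water, in electronic energy. Finally, the barrier, counted from the reactant at its lowest located minimum, rises by 9.3 kcal/mol on the way from the gas phase into a conductor-like polarizable continuum model of water, at B3LYP-D3(BJ)/ma-def2-SVP (with p functions on hydrogen), both on the geometries optimised in a conductor-like polarizable continuum model of water, in electronic energy.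

The step ends with a 3.1 kcal/mol reaction energy in electronic energy between the minima at the two ends of the path at ωB97M-V/def2-TZVP//B3LYP-D3(BJ)/ma-def2-SVP (with p functions on hydrogen) in a conductor-like polarizable continuum model of water. The same two minima also show a 0.3 kcal/mol reaction energy in electronic energy between the minima at the two ends of the path at B3LYP-D3(BJ)/ma-def2-SVP (with p functions on hydrogen) in a conductor-like polarizable continuum model of water. The products apart show a 6.2 kcal/mol reaction energy in electronic energy between the separate, relaxed molecules of the two sides at ωB97M-V/def2-TZVP//B3LYP-D3(BJ)/ma-def2-SVP (with p functions on hydrogen) in a conductor-like polarizable continuum model of water. The blind forecast of -7.0 kcal/mol for the reaction energy in electronic energy between the separate, relaxed molecules of the two sides at ωB97M-V/def2-TZVP//B3LYP-D3(BJ)/ma-def2-SVP (with p functions on hydrogen) in a conductor-like polarizable continuum model of water came out 13.2 kcal/mol too low.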